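Question: in this step, which bonds are new, which are gone, and what sits at the reacting atoms?

As drawn, the reactant `CCC/[CH:3]=[CH:5]/[CH2:6][N:2]=[N+:9]=[N-:1]` carries the azide group on the methylene carbon C6, next to C5, and a propyl chain on C3; the product `CCC[C@@H:3]([CH:5]=[CH2:6])[N:1]=[N+:9]=[N-:2]` carries the azide group and the propyl chain on C3. The step drawn here, read from left to right, is a [3,3]-sigmatropic shift of an allylic azide (Winstein rearrangement). The reactant is an open-chain azide with a trans double bond between C3 and C5, each of which holds one hydrogen. The product is its isomer, an azide with a vinyl group on C3. On the product side, N1-C3 is the new bond, and N2-C6 is gone. C5-C3 drops to a single bond, and C6-C5 rises to a double bond. The azide group is bound through N2 in the reactant and through N1 in the product. The negatively charged end of the azide group is drawn at N1 in the reactant and at N2 in the product. C6 is the methylene end of the vinyl group. C3 is drawn as a stereocentre, bearing hydrogen, propyl, vinyl and azide.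

Only the level of the energy changes: the geometries are those of B3LYP-D3(BJ)/def2-SVP; electronic energies in the gas phase are used throughout; reaction energies are differences between the reactant and the product, each at its lowest located minimum. For this step the calculation gives a reaction energy of 0.1 kcal/mol at M06-2X/def2-TZVP and of -0.2 kcal/mol at ωB97M-V/def2-TZVP, a shift of -0.3 kcal/mol; so the reaction energy changes sign with the level. Among the 108 steps counted for this class, the median shift is -0.7 kcal/mol and eight of ten fall between -1.0 kcal/mol and -0.1 kcal/mol; among those counted, this step lies inside that span. On a further step of the class, take 0.7 kcal/mol off its reaction energy at M06-2X/def2-TZVP to estimate the one at ωB97M-V/def2-TZVP; the margin is 0.6 kcal/mol (how far the span above reaches from its median); the margin tells how well the one level can stand in for the other in this class, not how accurate either is. On this step: 0.1 kcal/mol less 0.7 kcal/mol gives -0.6 kcal/mol; the value computed at ωB97M-V/def2-TZVP is -0.2 kcal/mol; the difference, 0.4 kcal/mol, is inside the margin.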